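The forecaster's first thought on seeing `[H]/N=[C:7](/N/[C:4](C)=[CH:5]/C)[CH:3]=O` beside `[H]/N=[C:7]1/N[C:4]1(C)[CH:5](C)[CH:3]=O` was that a formyl carbon would change its place. As drawn, C3 sits on C7 in the reactant and on C5 in the product. The C7-C3 bond breaks, the C3-C5 bond forms, and the C7-C4 bond forms. That third change closes a ring of three atoms in the product, made of C7, the bridging nitrogen and C4. The C4-C5 bond, drawn double in the reactant, drops to a single bond.

What barrier did the forecaster arrive at? The forecaster reasoned that the formyl group should migrate with moderate ease, since its carbonyl could take up density from C5. It reasoned that the methyl groups on C4 and C5 would help the enamine end. The forecaster thought that building a three-membered ring while parting a conjugated formyl group from its carbon would still cost a great deal.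

Where on the path would the saddle point lie? The forecaster expected the product to lie above the reactant in energy, and it expected the transition state to look like the product for that reason. The forecaster pictured the new ring bond as nearly made and the old bond to the formyl carbon as well stretched. Its two guessed lengths should be read as coming from this picture.

Now to the optimised saddle point, where the reacting atoms C7, C4, C5 and C3 form a ring of four atoms. The structure carries a single imaginary frequency of 720i cm-1. The ring-closing contact comes up as C7-C4 at 1.90 Å at the transition state. The forecast of 1.85 Å for C7-C4 is 0.05 Å shorter than the calculated value and counts as a hit.

What of the bond that lets the formyl carbon go? It starts from C7-C3 at 1.52 Å at the reactant end of the path, and the saddle point has C7-C3 at 1.90 Å at the transition state. On this length, the forecast of 2.15 Å for C7-C3 is 0.25 Å longer than the calculated value.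

The third bond is the one between the formyl carbon and the enamine terminus. The geometry shows C3-C5 at 1.64 Å, and the path ends with C3-C5 at 1.52 Å at the product end of the path.

How far has each bond come? A word on terms: by bond order is meant the Wiberg bond order in the IAO basis, by charge the IAO charge, at B3LYP-D3(BJ)/def2-SVP. Bond by bond, C7-C4 has covered 29% of the way to its product bond order at the transition state, while C3-C5 has covered 76% of the way to its product bond order. For the departing bond, C7-C3 has covered 50% of the way to its product bond order. In the calculation, on average the three forming and breaking bonds stand at 52% of their change in bond order. This brings up the place of the saddle point on the path: the blind forecast that the transition state would be late does not hold: the saddle point is central.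

How high is the climb? For what comes now, energies are given in electronic energy at M06-2X/def2-TZVP//B3LYP-D3(BJ)/def2-SVP in the gas phase, unless something else is named, and a barrier is counted from the minimum at the reactant end of the path. The rearrangement has a barrier in electronic energy above the minimum at the reactant end of the path at M06-2X/def2-TZVP//B3LYP-D3(BJ)/def2-SVP in the gas phase that comes to 67.8 kcal/mol. The blind forecast of 45.0 kcal/mol for the barrier in electronic energy above the minimum at the reactant end of the path at M06-2X/def2-TZVP//B3LYP-D3(BJ)/def2-SVP in the gas phase lies 22.8 kcal/mol under the calculated value.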